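Look at the two molecules side by side. The forecaster thought at once of two double bonds closing on each other into a small ring. It reasoned that such a closure has no easy orbital route and would have to pass through a strongly polarised arrangement. The forecaster argued that the carbonyl carbon should be a poor target for attack, since the neighbouring amino group already feeds electrons to it. It reasoned that the guanidine carbon should be just as reluctant, since two amino groups feed it. The forecaster judged that the ring product should lie above the starting molecules, and that the transition state would therefore be late. Which of the two new bonds would be further along? The forecaster reasoned that the imine nitrogen should be the better nucleophile and the carbonyl carbon the better electrophile, so the bond between them was expected to be quite developed. It thought that the carbonyl oxygen would attack the guanidine carbon only weakly, so that bond should still be long. With no solvent to support separated charge, the forecaster expected a large barrier.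

Now let us name things properly. You will meet two names from here on: partner A is `C[C:7](N)=[O:4]`, which bears O4 and C7, and partner B is `N[C:6](N)=[N:1]O`, which bears N1 and C6. The whole change is `N[C:6](N)=[N:1]O.C[C:7](N)=[O:4]>>C[C:7]1(N)[O:4][C:6](N)(N)[N:1]1O`. On the drawing, C7-N1 forms and O4-C6 forms. The product ring holds four atoms, namely C7, O4, C6 and N1.

Where do the reacting atoms stand at the saddle point? Begin with the carbon-nitrogen contact. The optimised structure has a C7-N1 distance of 1.57 Å at the transition state. For that distance, the forecast of 1.70 Å for C7-N1 came out 0.13 Å too long, which counts as a hit. For scale, you can set beside it a C7-N1 distance of 1.48 Å at the product end of the path.

What about the oxygen end? Here the calculation finds an O4-C6 distance of 2.36 Å at the transition state. The forecast of 2.05 Å for O4-C6 came out 0.31 Å too short. The closed ring ends up with an O4-C6 distance of 1.49 Å at the product end of the path.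

Lengths are one way of looking, and bond orders are another. A word on definitions: charges are IAO charges and bond orders are Wiberg bond orders in the IAO basis, at B3LYP-D3(BJ)/def2-SVP. In these terms, the bond order of C7-N1 at the transition state, 0.76, is larger than that of O4-C6, 0.08. How far along is each bond? You can read it as progress: C7-N1 has made 81% of its change in bond order at the transition state, while O4-C6 has made 10% of its change in bond order. The two double bonds of the drawing are touched as well, with a bond order of 1.27 for C7-O4 and a bond order of 1.03 for C6-N1. Electrons have moved between the molecules too: partner B has given up 0.44 e of charge at the transition state. Now average the progress of the new bonds: on average the two forming bonds stand at 45% of their change in bond order at the transition state. On the position of the saddle point along the path, the blind forecast that the transition state would be late does not hold: this is a central transition state.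

How high is the climb? First the convention, which you need only once: unless something else is named, an energy here is an electronic energy at ωB97M-V/def2-TZVP on geometries from B3LYP-D3(BJ)/def2-SVP in the gas phase, and a barrier is counted from the separated molecules. At the level of the geometries the climb can be taken apart: the 42.6 kcal/mol of electronic energy to distort partner A, the 36.9 kcal/mol of electronic energy to distort partner B and the electronic interaction energy of -45.0 kcal/mol between them add up to the barrier of 34.5 kcal/mol in electronic energy above the separated molecules at B3LYP-D3(BJ)/def2-SVP in the gas phase. A second functional yields a 38.2 kcal/mol barrier in electronic energy above the separated molecules at M06-2X/def2-TZVP//B3LYP-D3(BJ)/def2-SVP in the gas phase. The reference value for this case is a 36.9 kcal/mol barrier in electronic energy above the separated molecules at ωB97M-V/def2-TZVP//B3LYP-D3(BJ)/def2-SVP in the gas phase. Against that number, the blind forecast of 42.0 kcal/mol for the barrier in electronic energy above the separated molecules at ωB97M-V/def2-TZVP//B3LYP-D3(BJ)/def2-SVP in the gas phase came out 5.1 kcal/mol too high.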